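`CS[C:2](=[S:9])[O:8][C@@H:3](C)[CH2:5]C(C)C>>CS[C:2]([SH:9])=[O:8].CC(C)/[CH:5]=[CH:3]/C`

`CS[C:2](=[S:9])[O:8][C@@H:3](C)[CH2:5]C#N>>CS[C:2]([SH:9])=[O:8].C/[CH:3]=[CH:5]/C#N`

As drawn, from left to right, either reaction is a Chugaev elimination.

The single change lies in the group on C3: the isobutyl member carries an isobutyl group there, the cyanomethyl member a cyanomethyl group. Each group is joined to C3 through its methylene carbon, C5. Beyond its hydrogens, C5 bears an isopropyl end in the isobutyl member and a cyano group in the cyanomethyl member. That difference stands directly on a reacting atom: C5 is the carbon that gives up H5. Both reactants are methyl xanthates of a secondary alcohol. C3 also bears a methyl group and a hydrogen, and through O8 it is joined to C2, which carries S9 as a thione sulfur and a methylthio group. The bond changes are alike in both reactions. H5-S9 forms, H5-C5 breaks and C3-O8 breaks. C5-C3 rises to a double bond, O8-C2 rises to a double bond and C2-S9 drops to a single bond. At the transition state the reacting atoms form a ring of six atoms. One product is common to both: C2 bears O8 as a carbonyl oxygen, the methylthio group, and S9 with the former H5 on it. The other is a trans alkene across C3 and C5, with the methyl group on C3 and the isopropyl or cyano group on C5.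

Every barrier below is computed at B3LYP-D3(BJ)/def2-SVP in the gas phase; both kinds of energy are computed on one set of geometries, optimised at B3LYP-D3(BJ)/def2-SVP, with the harmonic frequencies from there; both members' barriers are counted from the reactant at its lowest located minimum; no lower barrier is named where the two lie within 1.0 kcal/mol; for the free energies every molecule counts as an ideal gas at 1 atm and 298.15 K.

In electronic energy the barrier is 34.2 kcal/mol for the isobutyl member and 36.0 kcal/mol for the cyanomethyl member; between the two lies a gap of 1.8 kcal/mol, the isobutyl member being the lower.

The barriers in free energy are 29.2 kcal/mol for the isobutyl member and 30.5 kcal/mol for the cyanomethyl member; between the two lies a gap of 1.3 kcal/mol, the isobutyl member being the lower.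

The isobutyl member's barrier moves by -5.0 kcal/mol from electronic energy to free energy, the cyanomethyl member's by -5.5 kcal/mol; the gap between the two, counted as the cyanomethyl member's barrier less the isobutyl member's, changes from +1.8 kcal/mol to +1.3 kcal/mol, by 0.5 kcal/mol.

For the 124 pairs counted in this class, which 141 reactions make up, a single barrier moves by a median of 5.1 kcal/mol, the gap of a pair by a median of 0.7 kcal/mol, signs left aside; eight of ten gaps stay within 1.4 kcal/mol; where the gap is called in electronic energy, in 86 pairs, the order holds in free energy in 70, turns in none and is too close to call in 16; this pair is one of those counted.

Should a further pair of this class come up, what the gap is in electronic energy serves as the estimate in free energy, and eight of ten stay within 1.4 kcal/mol of that; the barriers themselves move at least twice as far: 5.1 kcal/mol in the median against 0.7 kcal/mol; these numbers leave aside how near the harmonic treatment comes to the truth.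

With 0.5 kcal/mol, the move of this pair's gap lies within the allowance of 1.4 kcal/mol; the pair's order holds: the isobutyl member has the lower barrier in electronic energy and in free energy.

How often such an estimate holds was counted on some computed cases of the class; for further cases it may hold less often.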